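Which bonds have to be made and broken in `C[C:7]#[N+:3][S-:6].C[CH:9]=[O:4]>>C[C:7]1=[N:3][S:6][O:4][C@H:9]1C`, and what does the barrier of this step come to?

C7-C9 and S6-O4 are the two bonds to be made, and no bond is drawn as broken outright. The step drawn here, read from left to right, is a 1,3-dipolar cycloaddition of a nitrile sulfide to a carbonyl group. This way round is one of two ways in which these two partners could add; calculation alone does not settle which way such partners take in an experiment.

One partner, `C[C:7]#[N+:3][S-:6]`, is a chain of three atoms, C7, N3 and S6, with a triple bond between C7 and N3, a formal positive charge on N3 and a formal negative charge on S6. C7 bears a methyl group. The other partner, `C[CH:9]=[O:4]`, is acetaldehyde: its carbonyl group is C9-O4, and C9 bears a methyl group and a hydrogen. In the same step, C9-O4 drops to a single bond and the triple bond C7-N3 becomes a double bond. The product, `C[C:7]1=[N:3][S:6][O:4][C@H:9]1C`, is an uncharged five-membered ring of C7, N3, S6, O4 and C9. In it C7 keeps its methyl group, and C9, with its methyl group and hydrogen, is a stereocentre.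

One level throughout, B3LYP-D3(BJ)/def2-SVP, geometries and harmonic frequencies included; 298.15 K, ideal gases at 1 atm each; in this class two molecules meet at the saddle point; each barrier is taken from the separated molecules. A free energy of activation holds more than the electronic barrier: the changes in zero-point energy and thermal enthalpy, and the entropy change times minus the temperature. This step's barrier: 15.0 kcal/mol in electronic energy, 27.9 kcal/mol in free energy; the correction is +12.9 kcal/mol. At the saddle point the two partners travel and tumble as one body; the free motion that is lost shows in the entropy term, +12.4 kcal/mol by itself. Counted over 52 of the class's steps, the correction has a median of +13.8 kcal/mol; the middle four fifths reach from +12.3 kcal/mol to +15.1 kcal/mol; the step told here lies inside that range. To estimate a further step of this class, add 13.8 kcal/mol to its electronic barrier and expect to be within 1.5 kcal/mol, as for at least four in five counted steps. Here: 15.0 kcal/mol plus 13.8 kcal/mol makes 28.8 kcal/mol, against 27.9 kcal/mol computed: 0.9 kcal/mol apart, inside the margin.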